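On seeing `O=[N+]([O-])c1cccc([C@H:9]([CH:5]=[CH2:4])[O:6][C:2](C(F)(F)F)=[NH:3])c1>>O=[N+]([O-])c1cccc(/[CH:9]=[CH:5]\[CH2:4][NH:3][C:2](C(F)(F)F)=[O:6])c1`, the forecaster thought at once of the aryl ring that C9 carries. As drawn, from left to right, this step is a [3,3]-sigmatropic rearrangement of an allylic imidate to an amide (the Overman type).

Which bonds have to change? The drawing settles that. N3-C4 forms and O6-C9 breaks. C5-C4 drops to a single bond while C9-C5 rises to a double bond. N3-C2 drops to a single bond and C2-O6 rises to a double bond. The atoms N3, C2, O6, C9, C5 and C4 make up a ring of six atoms. The trifluoromethyl group stands on C2, and the aryl ring bears a nitro group meta to C9.

What would the aryl ring do in this ring of atoms? The forecaster reasoned that stretching O6-C9 should build positive character at C9, and that the aryl ring should delocalize it. The meta nitro group was thought to dampen that help to a moderate effect. The forecaster concluded that the breaking bond should run ahead of the forming bond.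

What would the other substituent do? The trifluoromethyl group would strengthen the incipient carbonyl, and it would weaken N3 as a nucleophile toward C4. The forecaster judged that these two effects should roughly balance in the barrier. The cis alkene of the product would put the aryl ring pseudoaxial, and that should keep the barrier from being low. From this balance the forecaster guessed a figure for the barrier.

What should the saddle point look like? The forecaster guessed a distance for each of the two bonds, with O6-C9 expected to be the longer one. Cleavage should be advanced, and bond forming should trail it. The forecaster judged the transition state central overall.

How high is the climb? What follows is electronic energy at ωB97M-V/def2-TZVP on geometries from B3LYP-D3(BJ)/def2-SVP in the gas phase, with each barrier counted from the reactant at its lowest located minimum, wherever nothing else is named. Passing the saddle point takes a barrier of 36.2 kcal/mol above the reactant at its lowest located minimum, in electronic energy at ωB97M-V/def2-TZVP//B3LYP-D3(BJ)/def2-SVP in the gas phase. The blind forecast of 27.0 kcal/mol for the barrier in electronic energy above the reactant at its lowest located minimum at ωB97M-V/def2-TZVP//B3LYP-D3(BJ)/def2-SVP in the gas phase came out 9.2 kcal/mol too low.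

How do the two ends of the step compare? The path closes with a -18.1 kcal/mol reaction energy between the reactant and the product, each at its lowest located minimum, in electronic energy at ωB97M-V/def2-TZVP//B3LYP-D3(BJ)/def2-SVP in the gas phase.

How far apart are the atoms of the new bond at the saddle point? The amide finishes with N3-C4 at 1.45 Å at the product end of the path, and the optimised saddle point has N3-C4 at 2.31 Å at the transition state. The forecast of 2.02 Å for N3-C4 came out 0.29 Å too short.

And the bond that is lost? The reactant starts with O6-C9 at 1.45 Å at the reactant end of the path, and the saddle point has O6-C9 at 2.03 Å at the transition state. The forecast of 2.15 Å for O6-C9 came out 0.12 Å too long, which counts as a hit. The guess that O6-C9 would be the longer of the two bonds at the saddle point did not hold.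

What shape do the six atoms take? At the saddle point they lie roughly as in the chair form of cyclohexane.

What bonding goes with those distances? The bond orders are of Wiberg's kind, in the IAO basis and the charges are IAO charges, at B3LYP-D3(BJ)/def2-SVP. The two bonds that form and break carry a bond order of 0.25 for N3-C4 at the transition state and a bond order of 0.33 for O6-C9. Around the amide end of the ring the calculation has a bond order of 1.38 for C2-O6 and a bond order of 1.57 for N3-C2. Around the alkene end stand a bond order of 1.35 for C9-C5 and a bond order of 1.58 for C5-C4.

Where does charge sit on the atoms of the ring? The oxygen carries -0.33 e on O6 at the reactant end of the path and -0.45 e on O6 at the transition state. The terminal carbon carries -0.27 e on C4 at the reactant end of the path and -0.16 e on C4 at the transition state.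

How far along is the step at its saddle point? N3-C4 stands at 25% of its change in bond order, and O6-C9 stands at 63% of its change in bond order. On average the two forming and breaking bonds stand at 44% of their change in bond order. O6-C9 is further along than N3-C4 at the transition state. The path has a single stage. The blind forecast that the transition state would be central holds: this is a central transition state.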